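`c1ccc([CH:6]=[N+:7]=[N-:5])cc1.FC(F)[C:9]#[CH:4]>>FC(F)[C:9]1=[CH:4][N:5]=[N:7][C@H:6]1c1ccccc1`

`[CH2:6]=[N+:7]=[N-:5].FC(F)[C:9]#[CH:4]>>FC(F)[C:9]1=[CH:4][N:5]=[N:7][CH2:6]1`

One class holds both reactions shown: taken from left to right as drawn, either one is a 1,3-dipolar cycloaddition of a diazo compound to an alkyne.

The phenyl member has a phenyl group on C6 at the position where the hydrogen member has a hydrogen atom, and this is the single change between the two reactions. On the left-hand side of each reaction stand two molecules: a diazo compound with the chain C6, N7, N5, and an alkyne with the triple bond C9-C4, a difluoromethyl group on C9 and a hydrogen atom on C4. In the diazo compound, a double bond joins C6 and N7, N7 bears a formal positive charge and N5 a formal negative charge. On the right-hand side of each reaction stands one molecule, containing a ring of five atoms in the sequence C6, N7, N5, C4, C9. The ring has two bonds that the left-hand side lacks: C6-C9 and N5-C4. C6-N7 drops to a single bond, the triple bond C9-C4 is a double bond in the ring, and the formal charges are gone. The phenyl group sits directly on C6, an atom whose bonds change: on the diazo carbon on the left-hand side and on a ring carbon on the right-hand side.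

A difference of 1.0 kcal/mol or less is too close to call; above that, the lower reaction energy is the more negative or less positive one; for both members the reaction energy is taken between the separate, relaxed molecules of the two sides, right-hand side less left-hand side; the reaction energies compared come from the single level B3LYP-D3(BJ)/def2-SVP, for the gas phase; neither kind of energy has structures of its own: structures and harmonic frequencies are those of B3LYP-D3(BJ)/def2-SVP; each free energy is that of ideal gases at 1 atm and 298.15 K; a product that is one molecule has less free motion than the two reactants had, and only the free energy counts that loss of entropy.

The phenyl member's reaction energy in electronic energy amounts to -54.0 kcal/mol, the hydrogen member's to -58.7 kcal/mol, so that the hydrogen member lies 4.7 kcal/mol lower.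

In free energy the phenyl member shows a reaction energy of -36.3 kcal/mol, the hydrogen member one of -41.3 kcal/mol: a difference of 5.0 kcal/mol, and the hydrogen member lies lower.

The difference, the hydrogen member's reaction energy less the phenyl member's, is what a formal exchange would cost or give: the hydrogen member's reaction forwards together with the phenyl member's backwards.

As the kind of energy changes, the phenyl member's reaction energy shifts by +17.7 kcal/mol, the hydrogen member's by +17.4 kcal/mol; with its sign, the difference is -4.7 kcal/mol before and -5.0 kcal/mol after the change, 0.3 kcal/mol apart.

Within the class (329 counted pairs from 315 reactions), by size, reaction energies shift by 17.5 kcal/mol in the median and differences change by 0.5 kcal/mol; eight in ten differences change by no more than 1.3 kcal/mol; a lower member can be named in electronic energy in 261 pairs: in free energy the same member is lower in 231, the other in none, and the call is too close in 30; this pair is part of that count.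

On a further pair from this class, the difference in electronic energy is kept as the estimate in free energy, with 1.3 kcal/mol either way covering eight cases out of ten; the ranking is kept in 231 of 261 ranked pairs; single reaction energies are shifted at least twice as much, 17.5 kcal/mol against 0.5 kcal/mol in the median; the accuracy of the harmonic treatment is not what these counts test.

This pair: a change of 0.3 kcal/mol in the difference, within the 1.3 kcal/mol that covers eight pairs in ten; in electronic energy as in free energy, the lower reaction energy belongs to the hydrogen member.

How often such an estimate holds was counted on some computed cases of the class; for further cases it may hold less often.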